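We have one molecule on the board, `O=C1CC=C[C@H](C(=O)C(F)(F)F)O1`, and two ways for it to come apart. It is a six-membered ring with a ring oxygen and a carbonyl group beside that oxygen. Let us write it with its labels: `O=C(C(F)(F)F)[C@H:2]1[CH:8]=[CH:1][CH2:4][C:7](=O)[O:3]1`. Walking round from C2 we meet C8, C1, C4, C7 and O3, and O3 is joined back to C2. The ring double bond lies between C8 and C1, the carbonyl carbon is C7, and the trifluoroacetyl group hangs on C2.

Both paths break the same two bonds, C4-C7 and C2-O3. That releases `O=[C:7]=[O:3]`, which carries C7 and O3 away, and leaves an open chain with the trifluoroacetyl group on C2 and a methylene end at C4. Let us go along the chain as drawn. C4-C1 rises to a double bond. C8-C2 rises to a double bond. C1-C8 drops to a single bond. In the departing molecule, O3-C7 rises to a double bond.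

Up to here the two paths are one and the same in their bonds. What differs is a name. The double bond between C2 and C8 can come out in two ways, which gives the Z-alkene, `C=C/C=C\C(=O)C(F)(F)F`, or the E-alkene, `C=C/C=C/C(=O)C(F)(F)F`.

That leaves us some open questions. What do the two transition states look like? How high is each barrier from the shared reactant? And what sets the two saddle points apart?

In both transition states the carbonyl of the trifluoroacetyl group is s-cis to the forming C8-C2 double bond. Let us take the Z-alkene path to begin with: its optimised saddle point shows lengths of 1.73 Å for C4-C7 and 2.20 Å for C2-O3 at the Z-alkene transition state. Now we turn to the E-alkene path, where the optimised structure has lengths of 1.75 Å for C4-C7 and 2.13 Å for C2-O3 at the E-alkene transition state.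

Next come the heights, and we need our convention on the board for those. Energies are given in electronic energy at ωB97M-V/def2-TZVP//B3LYP-D3(BJ)/def2-SVP in the gas phase, unless something else is named, and a barrier is counted from the reactant at its lowest located minimum. Going from the E-alkene path to the Z-alkene path raises the barrier in electronic energy above the reactant at its lowest located minimum at ωB97M-V/def2-TZVP//B3LYP-D3(BJ)/def2-SVP in the gas phase by 3.5 kcal/mol, from 47.1 kcal/mol to 50.6 kcal/mol. With both barriers written up, the E-alkene path is favoured over the Z-alkene path, of the paths computed. Let us put the second set of energies beside these: the barrier in electronic energy above the reactant at its lowest located minimum at B3LYP-D3(BJ)/def2-SVP in the gas phase on the Z-alkene path, 42.5 kcal/mol, is higher than that on the E-alkene path, 40.0 kcal/mol.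

What about the two ends of the reaction, once the molecules have parted? The reaction energy in electronic energy between the separate, relaxed molecules of the two sides at ωB97M-V/def2-TZVP//B3LYP-D3(BJ)/def2-SVP in the gas phase on the Z-alkene path, -2.9 kcal/mol, is higher than that on the E-alkene path, -4.5 kcal/mol.

Now we go back to the saddle points and ask how far the bonds have moved. The bond orders are of Wiberg's kind, in the IAO basis, at B3LYP-D3(BJ)/def2-SVP. As for the place of the saddle point along the path, the transition state is central in both paths. The two paths are about the same in the C4-C7 distance and the mean share of their change in bond order that the two breaking bonds have made, all at the transition state. We can spend our time on what differs, then.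

Which of the two breaking bonds has come further at each saddle point? On the Z-alkene side of the board, C2-O3 is further along than C4-C7 at the Z-alkene transition state. Turning to the other side, C2-O3 is further along than C4-C7 at the E-alkene transition state. How evenly do the two bonds share the work? The synchronicity at the Z-alkene transition state, 0.61, is smaller than that at the E-alkene transition state, 0.68.

One distance remains to be set side by side. C2-O3 at the E-alkene transition state, 2.13 Å, is shorter than that bond at the Z-alkene transition state, 2.20 Å. How does the C2-O3 distance at the transition state go with the barrier in this pair?

In this pair the lower barrier in electronic energy above the reactant at its lowest located minimum at ωB97M-V/def2-TZVP//B3LYP-D3(BJ)/def2-SVP in the gas phase goes with the shorter C2-O3 distance at the transition state.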